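`CO[C:4](=[O:3])[CH-:7][N+:8]#[C:1]c1ccc(F)cc1>>CO[c:4]1[o:3][c:1](-c2ccc(F)cc2)[n:8][cH:7]1`

`CO[C:4](=[O:3])[CH-:7][N+:8]#[C:1]c1ccc(C#N)cc1>>CO[c:4]1[o:3][c:1](-c2ccc(C#N)cc2)[n:8][cH:7]1`

Each of the two reactions drawn here, read from left to right, is a ring closure of a C-acyl nitrile ylide to an oxazole.

In the 4-fluorophenyl member and the 4-cyanophenyl member alike, the reacting atoms are the same and form an open chain. The ester carbon C4 carries a methoxy group and the carbonyl oxygen O3, and it is bonded to C7, which bears one hydrogen and the formal negative charge. C7 is bonded to N8, which bears the formal positive charge, and N8 is joined by a triple bond to C1, which carries the aryl ring. The new bond is C1-O3, and it joins the two ends of the chain into a five-membered ring. No bond is drawn as breaking. Along the chain, C4-O3 drops to a single bond, C7-C4 rises to a double bond, and C1-N8, triple on the left, is double on the right. The one group that is changed is the substituent at the para position of the aryl ring, opposite the ring carbon bonded to C1: a fluorine atom in the 4-fluorophenyl member, a cyano group in the 4-cyanophenyl member. This group stands on neither a reacting atom nor an atom next to one. Each product is a neutral oxazole, its ring made of O3, C1, N8, C7 and C4, with the methoxy group on C4, the hydrogen on C7 and the substituted aryl ring on C1.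

The barriers are given at B3LYP-D3(BJ)/def2-SVP, in the gas phase, all of them; gaps of 1.0 kcal/mol or less are left uncalled; the two barriers have the same kind of zero: the reactant at its lowest located minimum; no structure is optimised anew for the other kind of energy: geometries and harmonic frequencies are those of B3LYP-D3(BJ)/def2-SVP; a free energy here means 298.15 K and an ideal gas at 1 atm for every molecule.

In electronic energy the barrier is 7.1 kcal/mol for the 4-fluorophenyl member and 5.7 kcal/mol for the 4-cyanophenyl member; between the two lies a gap of 1.4 kcal/mol, the 4-cyanophenyl member being the lower.

In free energy, the 4-fluorophenyl member has a barrier of 7.9 kcal/mol and the 4-cyanophenyl member one of 6.8 kcal/mol; between the two lies a gap of 1.1 kcal/mol, the 4-cyanophenyl member being the lower.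

The change from electronic energy to free energy moves the 4-fluorophenyl member's barrier by +0.8 kcal/mol and the 4-cyanophenyl member's by +1.1 kcal/mol; taken as the 4-cyanophenyl member's barrier less the 4-fluorophenyl member's, the gap is -1.4 kcal/mol in electronic energy and -1.1 kcal/mol in free energy, a move of 0.3 kcal/mol.

Among 39 counted pairs that 40 reactions of the class form, 0.8 kcal/mol is the median size of a barrier's move and 0.4 kcal/mol that of a gap's; eight of ten gaps move by 0.9 kcal/mol or less; counted over the 22 pairs whose gap is called in electronic energy: the same order in free energy in 16, the other order in none, too close to call in 6; this pair is one of those counted.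

For a further pair of this class, take the gap in electronic energy as the estimate of the gap in free energy, usually to within 0.9 kcal/mol; a single barrier is another matter: its median move, 0.8 kcal/mol, is at least twice the gap's, 0.4 kcal/mol; these numbers are on the change of the kind of energy alone, not on how true the harmonic treatment is.

Worked on this pair: a move of 0.3 kcal/mol, within the allowance of 0.9 kcal/mol; and the order stands: the lower barrier is the 4-cyanophenyl member's in electronic energy and in free energy.

How often such an estimate holds was counted on some computed cases of the class; for further cases it may hold less often.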